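Start with what the forecaster could see: the two structures and the bonds that change. It could see no number from any calculation. Here is what it had: `[CH2:9]([CH:8]=[CH2:1])[O:6]/[C:2](C(=O)O)=[CH:4]\c1c([N+](=O)[O-])ccc(OCc2ccccc2)c1>>c1(ccc(OCc2ccccc2)cc1[C@@H:4]([C:2](=[O:6])C(O)=O)[CH2:1][CH:8]=[CH2:9])[N+]([O-])=O`.

What can you read off? In the reactant, O6 is bonded to C2 and to C9. C2 carries the carboxylic acid group and a double bond to C4, and C4 carries an aryl ring with a nitro group and a benzyloxy group. C1 is the terminal alkene carbon. In kind, the step is the Claisen rearrangement of an allyl enol ether.

What must change? C1-C4 forms and C9-O6 breaks. C2-C4 becomes a single bond and O6-C2 rises to a double bond. C8-C9 rises to a double bond and C1-C8 becomes single.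

How high would you put the barrier? The forecaster reasoned that the unsubstituted parent would be the yardstick. It thought the carboxylic acid on C2 would speed the step by drawing electron density from O6. The forecaster reasoned that the aryl group on C4 would lose its conjugation with the enol double bond at the transition state, and it thought the ortho nitro group would make C4 less nucleophilic. The forecaster concluded that these effects would partly offset the benefit of the acid group.

And the geometry? The forecaster pictured a dissociative transition state with bond breaking ahead of bond making. It reasoned that the acid group on C2 would push C9-O6 slightly past the parent value. The forecaster expected C1-C4 to be long at the transition state since the substituted C4 would approach C1 late.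

Now, what does the calculation say?

The coordinates and energies come from the neural network potential OrbMol v2. Barriers count from the reactant-side minimum, as gas-phase electronic energy, unless noted.

So how high is it? The calculation returns a barrier of 26.4 kcal/mol. The blind forecast of 27.0 kcal/mol for the barrier lies 0.6 kcal/mol over the calculated value. For the balance of the whole step, you have a -12.0 kcal/mol reaction energy, from one end of the path to the other. The path was followed from one initial conformer.

Next, the bonds at the saddle point. GFN2-xTB yielded the Wiberg bond orders. On the enol side you find a C2-C4 bond order of 1.38 in the transition structure and an O6-C2 bond order of 1.42. On the allyl side stand a C8-C9 bond order of 1.41 and a C1-C8 bond order of 1.53.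

What about the forming bond? Its order comes out as a C1-C4 bond order of 0.29. For its distance you have a C1-C4 distance of 1.55 Å at the end of the path and C1-C4 measuring 2.28 Å at the saddle. The guess of 2.33 Å for C1-C4 is 0.05 Å longer than the calculated value.

And the breaking bond? Here you have a C9-O6 bond order of 0.38. The distances are C9-O6 measuring 1.44 Å at the reactant end and C9-O6 measuring 1.97 Å in the transition structure. The guess of 1.98 Å for C9-O6 is 0.01 Å longer than the calculated value. The potential was built to copy ωB97M-V/def2-TZVPD. The energy of the saddle point was lowered by three tenths of a kcal/mol, a shift fitted to DFT on related steps.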